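I look at the drawing first: `C[SiH:7](C)[C@@H:2]1[CH:4]=[CH:3][CH:5]=[C:8]1C(F)(F)F>>C[SiH:7](C)[C@H:4]1[CH:2]=[C:8](C(F)(F)F)[CH:5]=[CH:3]1`. A dimethylsilyl group sits on C2, and C2 is the one saturated carbon of the five-membered ring. C2 has two ring neighbours, C4 and C8. C8 carries the trifluoromethyl group. C4 carries a hydrogen.

What has to change? Si7-C2 breaks. Si7-C4 forms. C4-C3 drops to a single bond, and C5-C8 drops to a single bond. C2-C8 rises to a double bond, and C3-C5 rises to a double bond. I commit to that list. Silicon ends up on C4, and C4 has no bond to C8.

The step drawn here, read from left to right, is a [1,5]-sigmatropic shift of a silyl group around a cyclopentadiene ring.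

How high is the climb, and which way does the step go? From the structures alone the forecaster pictured silicon bridging C2 and C4 at the saddle point. It reasoned that a long, polarizable bond to carbon and low-lying empty orbitals on silicon would ease that passage. The forecaster thought the trifluoromethyl group on C8 would hinder the shift slightly, but it argued that the ease of the silicon move would keep the climb in check. For the energy of the step, the forecaster reasoned that the silyl group would press against the trifluoromethyl group in the reactant. Moving silicon to C4 should relieve that contact, and the forecaster expected the step to release energy. It judged the inner diene position in the product to be the more favourable place for the group.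

Now I want numbers. Barriers are counted from the reactant at its lowest located minimum; unless something else is named they are given in electronic energy, in the gas phase, at ωB97M-V/def2-TZVP//B3LYP-D3(BJ)/def2-SVP.

The climb comes to a 12.5 kcal/mol barrier in electronic energy above the reactant at its lowest located minimum at ωB97M-V/def2-TZVP//B3LYP-D3(BJ)/def2-SVP in the gas phase. The blind forecast of 14.0 kcal/mol for the barrier in electronic energy above the reactant at its lowest located minimum at ωB97M-V/def2-TZVP//B3LYP-D3(BJ)/def2-SVP in the gas phase came out 1.5 kcal/mol too high, which counts as a hit.

Where do I count from? The minimum at the end of this path is a starting point of its own. Counting from there, I have a 12.5 kcal/mol barrier in electronic energy above the minimum at the reactant end of the path at ωB97M-V/def2-TZVP//B3LYP-D3(BJ)/def2-SVP in the gas phase.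

Next I keep the geometries and change the method. Keeping the structures of the saddle point and of the minima on both sides as B3LYP-D3(BJ)/def2-SVP gave them, the barrier in electronic energy above the reactant at its lowest located minimum in the gas phase is 14.2 kcal/mol at B3LYP-D3(BJ)/def2-SVP, 13.9 kcal/mol at B3LYP-D3(BJ)/def2-TZVP, 12.0 kcal/mol at M06-2X/6-31G(d), 14.3 kcal/mol at ωB97X-D/6-311+G(d,p) and 12.5 kcal/mol at ωB97M-V/def2-TZVP.

I take the comparisons one at a time. Set against B3LYP-D3(BJ)/def2-SVP, B3LYP-D3(BJ)/def2-TZVP//B3LYP-D3(BJ)/def2-SVP moves the barrier, counted from the reactant at its lowest located minimum, by 0.3 kcal/mol, which counts as about the same, both in electronic energy in the gas phase. On to the next one. Set against B3LYP-D3(BJ)/def2-SVP, M06-2X/6-31G(d)//B3LYP-D3(BJ)/def2-SVP lowers the barrier, counted from the reactant at its lowest located minimum, by 2.2 kcal/mol, both in electronic energy in the gas phase. One comparison remains. Set against B3LYP-D3(BJ)/def2-SVP, ωB97X-D/6-311+G(d,p)//B3LYP-D3(BJ)/def2-SVP moves the barrier, counted from the reactant at its lowest located minimum, by 0.0 kcal/mol, which counts as about the same, both in electronic energy in the gas phase.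

Where does the step lead? The step has a reaction energy in electronic energy between the separate, relaxed molecules of the two sides at ωB97M-V/def2-TZVP//B3LYP-D3(BJ)/def2-SVP in the gas phase that comes to 0.5 kcal/mol. The path has a reaction energy in electronic energy between the minima at the two ends of the path at ωB97M-V/def2-TZVP//B3LYP-D3(BJ)/def2-SVP in the gas phase that comes to 0.6 kcal/mol. The path also has a reaction energy in electronic energy between the minima at the two ends of the path at B3LYP-D3(BJ)/def2-SVP in the gas phase that comes to 2.1 kcal/mol. The blind forecast of -3.0 kcal/mol for the reaction energy in electronic energy between the separate, relaxed molecules of the two sides at ωB97M-V/def2-TZVP//B3LYP-D3(BJ)/def2-SVP in the gas phase came out 3.5 kcal/mol too low.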